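A: Start with what is drawn. The reactant `[H]/[N:5]=[C:6](N)\[C:3](C)=[C:1](\C)N` is an open chain of four reacting atoms. N5 is an imine nitrogen that carries one hydrogen. C6 bears an amino group, C3 bears a methyl group, and C1 bears both a methyl group and an amino group.

B: And the product?

A: The product is `C[C:3]1=[C:6](N)[NH:5][C:1]1(C)N`, a ring of four atoms. C1-N5 forms. C3-C1 drops to a single bond, C6-C3 rises to a double bond, and C6-N5 drops to a single bond. Nothing breaks outright, and the hydrogen stays on N5.

B: So the transition state is itself a ring of four atoms. What would one expect from the structures alone?

A: A forecaster who saw only the structures expected a costly closure. The forecaster reasoned that the conjugated chain would have to twist so that N5 and C1 could overlap. It reasoned that conjugation of the amino groups and the imine would be given up for a small ring with a saturated corner at C1. The forecaster thought the methyl groups would have to pass one another during the twist, which it expected to add to the cost.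

B: And the position of the saddle?

A: The forecaster reasoned that the closure should be endothermic, so it expected a late transition state with the ring close to complete. The forecaster argued that no proton moves and no intermediate should be needed, so it expected one smooth passage over a single saddle.

B: Then walk the path. I want conventions before numbers.

A: On energies, what follows is electronic energy at B3LYP-D3(BJ)/def2-SVP in the gas phase wherever nothing else is named, with each barrier counted from the minimum at the reactant end of the path. On the bonding measures, the charges are IAO charges and the bond orders are of Wiberg's kind, in the IAO basis.

B: Where do N5 and C1 stand on the way up?

A: The calculation gives a point on the reactant side of the saddle: at 24% of the stretch of the path in which the bonds change the electronic energy at B3LYP-D3(BJ)/def2-SVP in the gas phase is 47.3 kcal/mol above the minimum at the reactant end of the path, with C1-N5 at 2.43 Å (bond order 0.21).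

B: How high is the top?

A: The calculation gives a barrier of 50.8 kcal/mol in electronic energy above the minimum at the reactant end of the path at B3LYP-D3(BJ)/def2-SVP in the gas phase. A single-point check on the same geometry gives a barrier of 52.3 kcal/mol in electronic energy above the minimum at the reactant end of the path at ωB97M-V/def2-TZVP//B3LYP-D3(BJ)/def2-SVP in the gas phase.

B: And the forecast of the height?

A: On that count, the blind forecast of 40.0 kcal/mol for the barrier in electronic energy above the minimum at the reactant end of the path at B3LYP-D3(BJ)/def2-SVP in the gas phase came out 10.8 kcal/mol too low.

B: Where on the path does the saddle lie?

A: By the calculation, the transition state comes at 43% of the stretch of the path in which the bonds change. On the position, the blind forecast that the transition state would be late does not hold: judged by how far the bond changes have come, the transition state is central.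

B: Look at the new bond again on the product side.

A: There the calculation shows that at 74% of the stretch of the path in which the bonds change the electronic energy at B3LYP-D3(BJ)/def2-SVP in the gas phase is 43.2 kcal/mol above the minimum at the reactant end of the path, with C1-N5 at 1.93 Å (bond order 0.69).

B: Does anything interrupt the passage between the two ends?

A: On the shape of the path, the blind forecast that the path would run in one stage holds: the path has a single stage.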